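`COC(=O)C[C@:2]12O[C@H:1]([CH:8]=[CH:9]1)[C:5](C(F)(F)F)=[C:6]2C(F)(F)F>>COC(=O)C[c:2]1o[cH:1][c:5](C(F)(F)F)[c:6]1C(F)(F)F.[CH:9]#[CH:8]`

`FC(F)[C@@:2]12O[C@@H:1]([CH:8]=[CH:9]1)[C:5](C(F)(F)F)=[C:6]2C(F)(F)F>>FC(F)[c:2]1o[cH:1][c:5](C(F)(F)F)[c:6]1C(F)(F)F.[CH:9]#[CH:8]`

Taken from left to right as drawn, the one reaction is a retro-Diels-Alder loss of an alkyne from a 7-oxanorbornadiene to a furan and so is the other.

Both reactions share one core and one departing fragment. The left-hand side of each is a single bicyclic molecule: the bridgeheads C1 and C2 are tied to each other through the ring oxygen, through the two-carbon bridge of C8 and C9, and through the two-carbon bridge of C5 and C6, which carry a trifluoromethyl group each. The right-hand side of each holds two molecules: a five-membered furan ring made of the oxygen, C2, C6, C5 and C1, and the alkyne made of C8 and C9. Two single bonds are gone: C2-C9 breaks and C1-C8 breaks. Reading the furan with alternating bonds, C2-C6 rises to a double bond, C5-C1 rises to a double bond and C6-C5 drops to a single bond, while C8-C9, a double bond on the left, is a triple bond on the right.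

One group differs. In the (methoxycarbonyl)methyl member, C2 carries a methylene that ends in an ester group; in the difluoromethyl member, C2 carries a single carbon with one hydrogen and two fluorines. On the left that group stands directly on C2, a bridgehead at which C2-C9 breaks. On the right it stands on the same atom, now a furan carbon next to the ring oxygen.

Structures are not part of the comparison: reactants and products are the gas-phase ones in both media; for both members the reaction energy is taken between the separate, relaxed molecules of the two sides, right-hand side less left-hand side; lower means further towards the negative; at 1.0 kcal/mol or less apart, two reaction energies are too close to call; only the medium changes; the reaction energies stay electronic and at B3LYP-D3(BJ)/def2-SVP.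

In the gas phase, 14.3 kcal/mol is computed as the reaction energy of the (methoxycarbonyl)methyl member, 18.1 kcal/mol as that of the difluoromethyl member: the (methoxycarbonyl)methyl member is lower in reaction energy by 3.8 kcal/mol.

Taken in a conductor-like polarizable continuum model of acetonitrile, the reaction energy is 12.8 kcal/mol in the (methoxycarbonyl)methyl member's case and 15.7 kcal/mol in the difluoromethyl member's; the (methoxycarbonyl)methyl member's reaction energy is the lower of the two, by 2.9 kcal/mol.

The difluoromethyl member's reaction energy less the (methoxycarbonyl)methyl member's equals the energy of an exchange on paper, in which the difluoromethyl member's reaction runs forwards and the (methoxycarbonyl)methyl member's backwards.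

Putting the conductor-like model of acetonitrile in place of the gas phase shifts the (methoxycarbonyl)methyl member's reaction energy by -1.5 kcal/mol and the difluoromethyl member's by -2.4 kcal/mol: the difference goes from +3.8 kcal/mol to +2.9 kcal/mol, a change of 0.9 kcal/mol.

The count for this class covers 202 pairs built from 157 reactions: the median sizes are 1.0 kcal/mol for the shift of a reaction energy and 0.4 kcal/mol for the change of a difference; in eight pairs out of ten the change stays at 0.8 kcal/mol or less; of 108 pairs with a lower member in the gas phase, that member is still the lower in the conductor-like model of acetonitrile in 99, the other one in none, and the call is too close in 9; that count includes this pair.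

On a further pair from this class, take the difference in the conductor-like model of acetonitrile to be its value in the gas phase: within 0.8 kcal/mol of that value eight times out of ten; the ranking is kept in 99 of 108 ranked pairs; single reaction energies are shifted at least twice as much, 1.0 kcal/mol against 0.4 kcal/mol in the median; agreement between the two settings is counted; the accuracy of the continuum model is a separate matter.

The rule, applied to this pair, misses by 0.9 kcal/mol, outside the 0.8 kcal/mol allowed; in the gas phase as in the conductor-like model of acetonitrile, the lower reaction energy belongs to the (methoxycarbonyl)methyl member.

How often such an estimate holds was counted on some computed cases of the class; for further cases it may hold less often.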